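`CC[N:4]=[N+:9]=[N-:5].c1coc([C:1]#[CH:2])c1`

Five atoms make up the ring in which the bonds change: N4, N9 and N5 of the azide, and C1 and C2 of the alkyne. The case under discussion is `CC[N:4]=[N+:9]=[N-:5].c1coc([C:1]#[CH:2])c1>>CC[n:4]1[n:9][n:5][cH:2][c:1]1-c1ccco1`. As drawn, from left to right, this step is a 1,3-dipolar cycloaddition of an azide to an alkyne.

The azide `CC[N:4]=[N+:9]=[N-:5]` has a chain of three nitrogen atoms. N4 carries the ethyl group and is joined to N9 by a double bond, and a second double bond links N9 to N5; as drawn, N9 bears a formal positive charge and N5 a formal negative charge. The alkyne `[CH:2]#[C:1]c1ccco1` has a triple bond between C1 and C2: C1 carries the furan ring, and C2 carries a hydrogen. The drawn product `CC[n:4]1[n:9][n:5][cH:2][c:1]1-c1ccco1` holds a five-membered ring of N4, N9, N5, C2 and C1. The ethyl group stands on N4 and the furan ring on C1, and these two ring atoms are neighbours. The formal charges of the azide are gone from this drawing. Two bonds form, N4-C1 and N5-C2. The bonds N4-N9, N9-N5 and C1-C2 are present on both sides of the drawing and lie in the ring of five atoms.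

What the drawings leave open is the place and the height of the summit between these structures, and how far the bonds have come there. Here the level is B3LYP-D3(BJ)/def2-SVP in the gas phase, energies are told in electronic energy and a barrier is measured from the complex of the two partners, save where something else is named. Bond orders are Wiberg bond orders in the IAO basis and charges are IAO charges.

Where does the transition state lie on the path? The transition state comes at 29% of the stretch of the path in which the bonds change. The pairs of atoms to look at there are N4 with C1 and N5 with C2: the point at 29% of the stretch of the path in which the bonds change has an electronic energy at B3LYP-D3(BJ)/def2-SVP in the gas phase of 17.4 kcal/mol above the complex of the two partners, with 2.26 Å for N4-C1 (bond order 0.24), 2.11 Å for N5-C2 (0.33).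

How high is the barrier? The calculation gives a barrier of 17.4 kcal/mol in electronic energy above the complex of the two partners at B3LYP-D3(BJ)/def2-SVP in the gas phase. Next to it stands a barrier of 21.8 kcal/mol in electronic energy above the complex of the two partners at ωB97M-V/def2-TZVP//B3LYP-D3(BJ)/def2-SVP in the gas phase.

How far have the bond changes come at the transition state? Judged by how far the bond changes have come at the transition state, 22% on average (under 40% early, over 60% late), the transition state is early; the per cent of the stretch says where it lies on the way, which is another measure. Along the path the bonds change in one stage.

Then the view turns to N4-C1 and N5-C2 again: the point at 99% of the stretch of the path in which the bonds change has an electronic energy at B3LYP-D3(BJ)/def2-SVP in the gas phase of 55.7 kcal/mol below the complex of the two partners, with 1.47 Å for N4-C1 (bond order 1.15), 1.37 Å for N5-C2 (1.33). At 99% of that stretch the path is not yet at its end: the energy there lies 15.2 kcal/mol above the minimum at the product end of the path. The calculation finds a reaction energy that comes to -70.9 kcal/mol in electronic energy between the minima at the two ends of the path at B3LYP-D3(BJ)/def2-SVP in the gas phase.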